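A dichlorophenyl ring, joined by a single bond to a second aromatic ring, sits at the centre of both drawings you brought, and you asked what it costs to swing each pair round. In compound P, `Clc1cc[c:6](-[c:2]2[c:5](-[c:1]3[cH:8]cc(c[c:7]3[Cl:3])Cl)[n:4]nn2CCO)cc1`, the partner is a triazole with a hydroxyethyl group on one nitrogen, and the joining bond is C1-C5. In compound Q, `[Cl:13][c:10]1cc(c[cH:16][c:15]1-[c:11]1[n:9]c(nc[c:17]1-[c:12]1ncccc1)NCCNc1ccc(c(n1)N)[N+]([O-])=O)Cl`, the partner is a pyrimidine with a diamine chain running out to an aminonitropyridine, and the joining bond is C11-C15. The source of both energies and geometries is the neural network potential OrbMol v2. Everything below comes from that single source, read one step at a time. Each shows the passage of two linked aromatic rings through a common plane. Begin at the axis, the place the drawing speaks to directly. Of the four atoms beside the axis of compound P, C2 bears an aryl ring, N4 is bare, C7 bears a chlorine and C8 bears a hydrogen. Around C11-C15 of compound Q, C17 bears an aryl ring, N9 is bare, C10 bears a chlorine and C16 bears a hydrogen. The pattern of neighbours is the same in both drawings. What differs at the moving part is the partner ring, triazole against pyrimidine, and the aryl neighbour, a chlorophenyl ring against a pyridine ring. Each dichlorophenyl ring has its chlorine on one edge, and a turn through the plane must carry that edge past a neighbour on the partner ring, either the aryl-bearing carbon or the bare nitrogen.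

Which neighbour does the chlorine edge meet in the triazole case? At the transition state C7 of compound P faces N4 and C8 faces C2. How far does the pair swing? The twist of one ring against the other of compound P is about 80° before the turn, 1° in the transition state and about 80° after the turn. Where C7 of compound P passes N4, Cl3···N4 closes to 2.92 Å at the transition state. The group joined through C2-C6 of compound P turns as well. That group is the chlorophenyl ring on the triazole, the neighbour met by the hydrogen edge. Numbers mean gas-phase electronic energy, counted from the starting form. The whole passage takes a barrier of 5.4 kcal/mol for compound P. One starting conformer of each molecule was followed. The end of compound P lies at 0.6 kcal/mol against the start, which counts as level. The potential stands in for ωB97M-V with def2-TZVPD.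

Now take the same steps on the pyrimidine. Which edge meets which neighbour there? At the saddle point C17 of compound Q faces C16 and N9 faces C10. Before the turn the twist of one ring against the other of compound Q is about 60°, at the transition state 6°, after the turn about 65°. The torsion angle C17-C11-C15-C10 of compound Q measures 173° in the transition structure. On the edge where C17 of compound Q faces C16, the closest contact at the transition state is C12···H16 at 2.16 Å. Where N9 of compound Q passes C10, N9···Cl13 closes to 2.84 Å at the transition state. Read the axis itself as well. Before the turn C11-C15 of compound Q is 1.49 Å, at the saddle point 1.50 Å, after the turn 1.49 Å. Before the turn the angle C11-C15-C16 of compound Q is 118°, at the transition state 120°, after the turn 119°. C17-C12 of compound Q turns as well on the way. That bond leads to the pyridine ring on the pyrimidine. The path runs over a saddle point 10.8 kcal/mol above the start for compound Q. The end minus the start of compound Q comes to 0.1 kcal/mol, and the two count as level. Each molecule has one located saddle point here, and others may exist. Now lay the energies side by side. Compound P passes over a barrier 5.4 kcal/mol lower than that of compound Q. Before you credit that gap to the axis alone, look back at the drawings: the hydroxyethyl group on the triazole and the chain on the pyrimidine lie well away from the moving part. These molecules differ in more than the groups next to the axis.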